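What sits on and next to the reacting atoms can be read off the reaction as drawn: `O=[C:7]([CH:2]=[N+:8]=[N-:3])[CH2:6]c1ccccn1>>[N:3]#[N:8].O=[C:7]=[CH:2][CH2:6]c1ccccn1`.

As drawn, from left to right, this step is a Wolff rearrangement.

What does the reactant carry at its centre? C7 is a ketone carbon: it bears the oxygen by a double bond and has two carbon neighbours, C2 and C6.

What stands on C2? This carbon has one hydrogen and bears the diazo group. N8, the inner nitrogen, is joined to C2 by a double bond and has the formal positive charge. N3, the terminal nitrogen, is joined to N8 and has the formal negative charge.

What stands on C6? This is a methylene carbon with two hydrogens. It links C7 to a six-membered pyridine ring, at the ring carbon next to the ring nitrogen. The ring atoms appear unchanged on both sides of the arrow.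

Which bonds are lost? Two break: C6-C7, between the methylene carbon and the ketone carbon, and C2-N8, between the carbon and the diazo group.

Which bond is new? One forms: C6-C2, and the methylene carbon with its pyridine ring is then bonded to the former diazo carbon.

What do the products gain? One molecule gives two. C7-C2 rises to a double bond, so C7 bears two double bonds, one to oxygen and one to C2, in a ketene. N8-N3 rises to a triple bond, and these two atoms leave as dinitrogen, with both formal charges gone.

Geometries from B3LYP-D3(BJ)/def2-SVP; on them electronic energies in the gas phase, barriers from the reactant at its lowest located minimum. From M06-2X/def2-TZVP to ωB97M-V/def2-TZVP this step's barrier goes from 37.8 kcal/mol to 33.7 kcal/mol: by -4.1 kcal/mol. For that change the class's median is -4.0 kcal/mol over 97 steps computed alike; eight of ten lie between -4.3 kcal/mol and -3.7 kcal/mol; this step lies inside that span. In eight of ten or more of these steps the class's median, added to the barrier at M06-2X/def2-TZVP, gave the barrier at ωB97M-V/def2-TZVP to within 0.3 kcal/mol: on a next step of the class computed alike allow for that much. For this step the sum is 33.8 kcal/mol and the barrier at ωB97M-V/def2-TZVP 33.7 kcal/mol: 0.1 kcal/mol apart, within the allowance.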